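Put yourself in the forecaster's seat. You get the structures, the bonds that change, the level, the medium and the question, and you get no number of the calculation. Here is the step: `c1cn(nc1C[N:8]([C@@H](c1ccccc1)C)CCC[CH2:1][Br:9])-c1ccccc1>>[CH2:1]1CCC[N+:8]1(Cc1nn(cc1)-c1ccccc1)[C@@H](c1ccccc1)C.[Br-:9]`. What happens here is a ring closure in which an amine expels bromide from its own chain.

What can you read off the drawing? N8 carries three carbon substituents. One of them is a chain of four carbons, and its terminal carbon C1 bears Br9. Two bonds change: N8-C1 forms and C1-Br9 breaks. The product holds a five-membered ring, and bromide stands apart as an anion.

How high should the climb be? The forecaster reasoned that a neutral molecule becomes a separating ion pair, and that nothing in the gas phase would ease the developing charges. It expected bromide, a good leaving group, to lower the cost. It expected the same of the tertiary amine, as a good donor. The forecaster argued that the branched group on the nitrogen would raise the cost as that atom becomes four-coordinate. The short tether should also bend the approach away from a straight line. The forecaster concluded with a single figure for the barrier.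

And the lengths? The forecaster reasoned that charge separation in the gas phase would demand considerable stretching of C1-Br9. It expected N8-C1 to be fairly advanced at the transition state, and it thought the ring constraint would favour a tight contact.

Now to the numbers. The source of energies and structures is a neural network potential named OrbMol v2. The measure is gas-phase electronic energy, from the path's first minimum.

How high is the climb, then? The computation gives a barrier of 24.9 kcal/mol. The blind forecast of 23.0 kcal/mol for the barrier turned out 1.9 kcal/mol too low. The reaction itself carries a 2.7 kcal/mol reaction energy between the path's two minima, the products lying together as an ion pair. The barrier comes from one initial conformer.

Turn to the geometry, and begin with the reactant, where you find C1-Br9 measuring 1.96 Å at the reactant end of the path. GFN2-xTB gave the Wiberg bond orders. How far have the two bonds come at the transition state? That structure has a bond order of 0.35 for N8-C1 at the saddle point and a bond order of 0.51 for C1-Br9.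

What about the breaking bond in ångström? The computed saddle point shows C1-Br9 of length 2.55 Å at the saddle point. The guess of 2.55 Å for C1-Br9 came out right to the printed digit.

And the new bond? The product shows N8-C1 of length 1.54 Å in the path's last minimum. The computed saddle point has an N8-C1 separation of 2.03 Å in the transition structure. The guess of 2.05 Å for N8-C1 turned out 0.02 Å too long. The potential aims to copy ωB97M-V with def2-TZVPD. The reaction energy is uphill only because nothing solvates the ions in the gas phase: in a polar solvent such a ring closure runs downhill, to the ammonium salt.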